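What does the place of the chlorine on the aryl ring do to the barrier when an aryl azide adds across `C1=COCC1`?

The 2-chlorophenyl member reacts as `Clc1ccccc1[N:7]=[N+:2]=[N-:3].C1C[CH:6]=[CH:8]O1>>Clc1ccccc1[N:7]1[N:2]=[N:3][C@@H:6]2CCO[C@H:8]12`, and the 3-chlorophenyl member as `Clc1cccc([N:7]=[N+:2]=[N-:3])c1.C1C[CH:6]=[CH:8]O1>>Clc1cccc([N:7]2[N:2]=[N:3][C@@H:6]3CCO[C@H:8]23)c1`. In both, the aryl ring stands on N7 and the ring oxygen stands on C8. N7-C8 forms and N3-C6 forms, so a new ring of five atoms closes through N7, N2, N3, C6 and C8. C8-C6 drops to a single bond, and N7-N2 drops to a single bond. In the 2-chlorophenyl member the chlorine stands on the ring carbon next to the one that holds N7. In the 3-chlorophenyl member one ring carbon lies between those two positions. In neither member does the chlorine stand on an atom that forms a bond.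

From these structures the forecaster reasoned that pulling density out of the aryl ring should lower the barrier. It argued that a twist of the ring away from the azide should raise the barrier. The chlorine of the 3-chlorophenyl member was expected to withdraw density by induction and to leave the ring free to lie coplanar with the azide. The chlorine of the 2-chlorophenyl member was expected to press against the forming ring beside N7 and to twist the aryl ring. The forecaster judged that these costs would outweigh the small electronic help. It concluded that the 3-chlorophenyl member would have the lower barrier by a real margin.

The setting, unless another is named: electronic energy, ωB97M-V/def2-TZVP//B3LYP-D3(BJ)/def2-SVP, the gas phase, with a barrier measured from the separated molecules. The blind forecast that the 3-chlorophenyl member would have the lower barrier does not hold: the barrier in electronic energy above the separated molecules at ωB97M-V/def2-TZVP//B3LYP-D3(BJ)/def2-SVP in the gas phase for the 2-chlorophenyl member, 14.7 kcal/mol, is lower than that for the 3-chlorophenyl member, 15.9 kcal/mol. As for the size of the difference, the blind forecast of 1.5 kcal/mol for the gap by which the 3-chlorophenyl member would lie below the other, both barriers taken in electronic energy above the separated molecules at ωB97M-V/def2-TZVP//B3LYP-D3(BJ)/def2-SVP in the gas phase, came out 2.7 kcal/mol too large. The barrier in electronic energy above the separated molecules at ωB97M-V/def2-TZVP//B3LYP-D3(BJ)/def2-SVP in the gas phase of the 2-chlorophenyl member lies 1.2 kcal/mol below that of the 3-chlorophenyl member.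

Now the two transition states. By bond order is meant the Wiberg bond order in the IAO basis, by charge the IAO charge, at B3LYP-D3(BJ)/def2-SVP. The bond to ask about is N7-C8, which closes on the nitrogen that carries the aryl ring, and then N3-C6 at the other end of the azide. Set side by side, the two members are about the same in the share of its change in bond order that N7-C8 has made, the share of its change in bond order that N3-C6 has made, the charge on N7, the charge on N3, the charge on C8 and the charge on C6, all at the transition state. Turning to the balance between these two bonds inside each member, N3-C6 is further along than N7-C8 at the transition state of the 2-chlorophenyl member, and at the transition state of the 3-chlorophenyl member, N3-C6 is further along than N7-C8. Along the path, the transition state is early in both members.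

The products are `Clc1ccccc1N1N=N[C@@H]2CCO[C@@H]21` and `Clc1cccc(N2N=N[C@@H]3CCO[C@@H]32)c1`, and the next question is where the step ends. For the overall change, the reaction energy in electronic energy between the separate, relaxed molecules of the two sides at ωB97M-V/def2-TZVP//B3LYP-D3(BJ)/def2-SVP in the gas phase for the 3-chlorophenyl member, -37.6 kcal/mol, and that for the 2-chlorophenyl member, -38.5 kcal/mol, are about the same. Finally, the barrier in electronic energy above the separated molecules at B3LYP-D3(BJ)/def2-SVP in the gas phase for the 3-chlorophenyl member, 8.8 kcal/mol, and that for the 2-chlorophenyl member, 8.5 kcal/mol, are about the same.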